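`Fc1ccc([C:9]#[N+:4][O-:3])cc1.C[C:7]#[CH:8]`

C9-C8 and O3-C7 are the two bonds we have to make, and we write them against the reaction as drawn: `Fc1ccc([C:9]#[N+:4][O-:3])cc1.C[C:7]#[CH:8]>>C[c:7]1[o:3][n:4][c:9](-c2ccc(F)cc2)[cH:8]1`. In the drawing no bond is broken outright. C9-N4 and C8-C7 stand as triple bonds on the left and as bonds of a ring on the right, and N4-O3 is there on both sides.

As drawn, from left to right, this step is a 1,3-dipolar cycloaddition of a nitrile oxide to an alkyne.

Let us read the two molecules slowly. On the left we have `Fc1ccc([C:9]#[N+:4][O-:3])cc1`. Its chain of three atoms runs C9, N4, O3: C9 carries the fluorophenyl ring, N4 holds the formal plus charge, and O3 holds the formal minus charge. The other molecule is `C[C:7]#[CH:8]`. C7 carries the methyl group and C8 carries a hydrogen. The labels tell us which end goes where: O3 meets C7, the carbon with the methyl group, and C9 meets C8, the carbon with the hydrogen. In `C[c:7]1[o:3][n:4][c:9](-c2ccc(F)cc2)[cH:8]1` the ring has five atoms, in the order C7, O3, N4, C9, C8, with the methyl group on C7 and the fluorophenyl ring on C9.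

We want our terms in place now. Barriers are counted from the complex of the two partners; unless something else is named they are given in electronic energy, in the gas phase, at B3LYP-D3(BJ)/def2-SVP. By bond order is meant the Wiberg bond order in the IAO basis, by charge the IAO charge.

The path runs in one stage. We walk it from the left of the drawing. Where along the way does the transition state lie? The transition state comes at 22% of the stretch of the path in which the bonds change. How far have the two forming bonds come there, counted in bond order? The two forming bonds have made 19% of their change in bond order at the transition state, on average: by that measure (under 40% early, over 60% late) it is early; where it lies on the way, in per cent of the stretch, is another measure.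

How high is the climb to that saddle point? The calculation finds a barrier in electronic energy above the complex of the two partners at B3LYP-D3(BJ)/def2-SVP in the gas phase that comes to 16.5 kcal/mol. Beside it stands a barrier in electronic energy above the complex of the two partners at ωB97M-V/def2-TZVP//B3LYP-D3(BJ)/def2-SVP in the gas phase that comes to 19.0 kcal/mol.

Let us put a finger on C9-C8 and O3-C7, the two distances to watch. 26% into the stretch of the path in which the bonds change, the electronic energy at B3LYP-D3(BJ)/def2-SVP in the gas phase stands at 16.2 kcal/mol above the complex of the two partners; C9-C8 is 2.16 Å long (bond order 0.32), O3-C7 is 2.37 Å long (0.21).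

We keep both pairs of atoms in view. Do C9-C8 and O3-C7 change together, or one after the other? Along the path C9-C8 changes before O3-C7. Where does each of them reach the middle of its change? C9-C8 reaches half of its change at 42% of the stretch of the path in which the bonds change, and O3-C7 reaches half of its change at 57% of that stretch.

Now we look again at C9-C8 and O3-C7. 96% into the stretch of the path in which the bonds change, the electronic energy at B3LYP-D3(BJ)/def2-SVP in the gas phase stands at 63.5 kcal/mol below the complex of the two partners; C9-C8 is 1.48 Å long (bond order 1.16), O3-C7 is 1.50 Å long (1.02). The point at 96% of that stretch is not the path's end: its energy stands 12.6 kcal/mol above the minimum at the product end of the path. For the step as drawn, we have a reaction energy of -76.1 kcal/mol in electronic energy between the minima at the two ends of the path at B3LYP-D3(BJ)/def2-SVP in the gas phase.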